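Look at what sits on the reacting atoms. In `C[O:7][C:8][O:1]C` the carbon C8 carries two methoxy groups, bound through O7 and O1. In `C[SiH:6](C)C` the silicon Si6 carries three methyl groups and the hydrogen H6. On the right of the drawn step, C8 bears both methoxy groups, Si6 and the former H6, and Si6 keeps its three methyl groups: `C[O:7][C:8][O:1]C.C[SiH:6](C)C>>C[O:7][C@@H:8]([O:1]C)[Si:6](C)(C)C`.

The step drawn here, read from left to right, is an insertion of a singlet carbene into the Si-H bond of a hydrosilane.

Which bonds must change? Two bonds form, C8-Si6 and C8-H6, and one breaks, Si6-H6.

What would you make of this from the structures alone? The forecaster reasoned that the oxygen lone pairs would feed the empty orbital on C8. It concluded that C8 would act as a nucleophile. The forecaster argued that the Si6-H6 bond would be polarized, with a hydridic hydrogen. It expected Si6 to accept an extra ligand and become overcoordinated for a moment. The lone pair on C8 should therefore attack Si6. The forecaster pictured Si6-H6 loosening as C8-Si6 built up, with H6 swinging over to C8 only afterwards. The path should thus run in two stages, carbon-silicon bonding and then hydride migration. Si6-H6 should change before C8-H6. The single transition state should sit midway along the path. The methoxy groups should also make the carbene reluctant to react, which would put a real barrier in the way.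

Now turn to the calculation. Energies are given in electronic energy at B3LYP-D3(BJ)/def2-SVP in the gas phase, unless something else is named, and a barrier is counted from the complex of the two partners. By bond order is meant the Wiberg bond order in the IAO basis.

Keep your eye on C8, Si6 and H6: at 25% of the stretch of the path in which the bonds change the electronic energy at B3LYP-D3(BJ)/def2-SVP in the gas phase is 9.1 kcal/mol above the complex of the two partners, with C8-Si6 at 2.58 Å (bond order 0.17), C8-H6 at 2.21 Å (0.06), Si6-H6 at 1.50 Å (0.84).

Where does the transition state lie? The transition state lies at 78% of the stretch of the path in which the bonds change. The blind forecast that the transition state would be central holds: the three forming and breaking bonds have made 54% of their change in bond order at the transition state, on average: by that measure (under 40% early, over 60% late) it is central; where it lies on the way, in per cent of the stretch, is another measure.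

How high is the barrier? The calculation gives a 20.1 kcal/mol barrier in electronic energy above the complex of the two partners at ωB97M-V/def2-TZVP//B3LYP-D3(BJ)/def2-SVP in the gas phase. Beside it stands a 19.4 kcal/mol barrier in electronic energy above the complex of the two partners at B3LYP-D3(BJ)/def2-SVP in the gas phase. The blind forecast of 22.0 kcal/mol for the barrier in electronic energy above the complex of the two partners at B3LYP-D3(BJ)/def2-SVP in the gas phase lies 2.6 kcal/mol over the calculated value.

Do the bonds change together or one after the other? Along the path C8-H6 lags behind C8-Si6. For the two bonds at H6, the blind forecast that Si6-H6 would change before C8-H6 along the path does not hold: along the path Si6-H6 and C8-H6 change together. As for the shape of the path, the forecast that the path would run in two stages does not hold: the path has a single stage.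

Now look at where H6 has gone: at 100% of the stretch of the path in which the bonds change the electronic energy at B3LYP-D3(BJ)/def2-SVP in the gas phase is 2.9 kcal/mol below the complex of the two partners, with C8-Si6 at 1.92 Å (bond order 0.80), C8-H6 at 1.17 Å (0.85), Si6-H6 at 2.06 Å (0.05).

At 100% of that stretch the path is not yet at its end: the energy there lies 36.1 kcal/mol above the minimum at the product end of the path. The step has a reaction energy in electronic energy between the minima at the two ends of the path at B3LYP-D3(BJ)/def2-SVP in the gas phase that comes to -39.0 kcal/mol.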